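Bonds to make and break in `Fc1cccc(/[N:7]=[CH:5]/[CH:4]=[N+:3]=[N-:8])c1>>Fc1cccc(-[n:7]2[n:8][n:3][cH:4][cH:5]2)c1`: there is one to make, N7-N8, and none to break outright.

As drawn, from left to right, this step is a ring closure of an alpha-diazoimine to a 1,2,3-triazole.

Start with the open chain, which runs from the aryl ring through N7, C5, C4 and N3 to N8. N7 is the imine nitrogen: it bears the aryl ring, which carries fluorine meta to N7, and it is double-bonded to C5. C5 and C4 each carry one hydrogen and no other substituent, and a single bond joins them. C4 is the diazo carbon, double-bonded to N3, and N3 holds the formal plus charge. N8 stands at the end of the chain, holds the formal minus charge and has N3 as its one partner.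

N7-N8 closes a five-membered ring of N7, N8, N3, C4 and C5. N7-C5 drops to a single bond. C5-C4 rises to a double bond, and C4-N3 drops to a single bond. In the product N7 bears the aryl ring, C5 and N8, and the formal charges are gone.

Counted from the reactant at its lowest located minimum: electronic energies, gas phase, geometries from B3LYP-D3(BJ)/def2-SVP throughout.

Between M06-2X/def2-TZVP and ωB97M-V/def2-TZVP this step's barrier moves by -2.4 kcal/mol: from 12.1 kcal/mol to 9.7 kcal/mol.

Its class, 92 steps computed alike, has a median of -2.4 kcal/mol for that change, with eight of ten from -3.0 kcal/mol to -2.0 kcal/mol: this step lies inside that span.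

What carries over to a next step computed alike is the barrier at M06-2X/def2-TZVP plus the class's median, with an allowance of 0.6 kcal/mol, as an estimate of the barrier at ωB97M-V/def2-TZVP: in the class itself that held for eight of ten or more of the steps.

By themselves this step's two barriers differ by 2.4 kcal/mol; the sum with the median is 9.7 kcal/mol, 0.0 kcal/mol the distance left: within the allowance.

This step belongs to the 92 steps counted.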